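Look at what sits on the reacting atoms in `N#CC[C:4]#[N+:3][S-:6].C[C:5](c1cccs1)=[O:2]>>C[C@:5]1(c2cccs2)[C:4](CC#N)=[N:3][S:6][O:2]1`. C4 carries a methylene group, and that methylene bears a cyano group. N3 stands next to C4 with a formal positive charge, and S6 at the end of the chain has a formal negative charge. On the other partner, C5 is a ketone carbon with a methyl group and a thiophene ring attached through the carbon beside the ring sulfur, and O2 is its oxygen. Two bonds form, C4-C5 and S6-O2. A ring of five atoms closes: C5, C4, N3, S6 and O2. C5-O2 drops to a single bond, and C4-N3 drops from a triple to a double bond.

The step drawn here, read from left to right, is a 1,3-dipolar cycloaddition of a nitrile sulfide to a carbonyl group. This way round is one of two ways in which these two partners could add; calculation alone does not settle which way such partners take in an experiment.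

The saddle point and the minima on both sides were optimised at B3LYP-D3(BJ)/def2-SVP, and every other level here is a single point on those structures. How high is the barrier to this ring? What is the energy change for the whole step? And how far do those numbers differ from level to level, with the atoms left where they are?

To begin with, the level is B3LYP-D3(BJ)/def2-SVP in the gas phase, the energies are given in electronic energy and a barrier is counted from the separated molecules, unless something else is named. The climb to the saddle point comes out as a 14.4 kcal/mol barrier at B3LYP-D3(BJ)/def2-SVP in the gas phase, in electronic energy, above the separated molecules. The whole step carries a reaction energy of -14.2 kcal/mol at B3LYP-D3(BJ)/def2-SVP in the gas phase, in electronic energy, between the separate, relaxed molecules of the two sides.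

Now take the other levels one functional after another, beginning with B3LYP/6-31G(d). This single point gives a 27.2 kcal/mol barrier at B3LYP/6-31G(d)//B3LYP-D3(BJ)/def2-SVP in the gas phase, in electronic energy, above the separated molecules. For the whole step the same calculation has a reaction energy of -3.2 kcal/mol at B3LYP/6-31G(d)//B3LYP-D3(BJ)/def2-SVP in the gas phase, in electronic energy, between the separate, relaxed molecules of the two sides. Set against the starting level, from B3LYP-D3(BJ)/def2-SVP to B3LYP/6-31G(d)//B3LYP-D3(BJ)/def2-SVP the barrier, counted from the separated molecules, rises by 12.8 kcal/mol; both barriers are in electronic energy in the gas phase.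

Next comes ωB97X-D/6-311+G(d,p). The saddle point here stands at a 20.5 kcal/mol barrier at ωB97X-D/6-311+G(d,p)//B3LYP-D3(BJ)/def2-SVP in the gas phase, in electronic energy, above the separated molecules. The ring closure as a whole comes to a reaction energy of -16.2 kcal/mol at ωB97X-D/6-311+G(d,p)//B3LYP-D3(BJ)/def2-SVP in the gas phase, in electronic energy, between the separate, relaxed molecules of the two sides. In terms of the shift, from B3LYP-D3(BJ)/def2-SVP to ωB97X-D/6-311+G(d,p)//B3LYP-D3(BJ)/def2-SVP the barrier, counted from the separated molecules, rises by 6.1 kcal/mol; both barriers are in electronic energy in the gas phase.

That leaves ωB97M-V/def2-TZVP. Its single point has an 18.3 kcal/mol barrier at ωB97M-V/def2-TZVP//B3LYP-D3(BJ)/def2-SVP in the gas phase, in electronic energy, above the separated molecules. The full step then shows a reaction energy of -26.0 kcal/mol at ωB97M-V/def2-TZVP//B3LYP-D3(BJ)/def2-SVP in the gas phase, in electronic energy, between the separate, relaxed molecules of the two sides. For this last level, from B3LYP-D3(BJ)/def2-SVP to ωB97M-V/def2-TZVP//B3LYP-D3(BJ)/def2-SVP the barrier, counted from the separated molecules, rises by 3.9 kcal/mol; both barriers are in electronic energy in the gas phase.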